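Look at `CC(=O)[N-:2][N+:9](C)=[CH2:4].CC(C)[C:7]#[CH:1]>>CC(=O)[N:2]1[N:9](C)[CH2:4][C:7](C(C)C)=[CH:1]1` and start with the groups you can read off at the reacting atoms. As drawn, from left to right, this step is a 1,3-dipolar cycloaddition of an azomethine imine to an alkyne. What does the azomethine imine, `[CH2:4]=[N+:9](C)[N-:2]C(C)=O`, carry? N2 bears the formal negative charge and an acetyl group. Its neighbour N9 bears the formal positive charge and a methyl group, and N9 is double-bonded to C4, a methylene end. And the alkyne, `[CH:1]#[C:7]C(C)C`? It is a terminal alkyne: C7 carries an isopropyl group, and C1 carries one hydrogen. Which bonds change? Two bonds form, C4-C7 between the methylene end and the isopropyl-bearing carbon, and N2-C1 between the acetyl-bearing nitrogen and the terminal carbon. C4-N9 drops to a single bond, and C7-C1 drops from a triple to a double bond. What is new in `CC(=O)[N:2]1[CH:1]=[C:7](C(C)C)[CH2:4][N:9]1C`? You now have a neutral five-membered ring of N2, N9, C4, C7 and C1, in which C7 bears C4 and C1 bears N2. The two barriers are taken from the separated molecules; one level serves throughout, B3LYP-D3(BJ)/def2-SVP in the gas phase, for geometries and harmonic frequencies too; in this class two molecules meet at the saddle point. Zero-point energy is what a molecule's vibrations keep at absolute zero; a barrier takes in its change from starting point to saddle point. With zero-point energy the barrier of this step reads 9.7 kcal/mol, in electronic energy 8.7 kcal/mol: they differ by the correction, +1.0 kcal/mol. The median of the corrections over 392 counted steps of this class is +1.0 kcal/mol; between +0.7 kcal/mol and +1.4 kcal/mol lie four of five; the step told here lies inside that range. The class's lesson for a further step: electronic barrier plus 1.0 kcal/mol for the barrier with zero-point energy; a margin of 0.4 kcal/mol covered at least four in five counted steps. On this step the rule predicts 9.7 kcal/mol, the calculation finds 9.7 kcal/mol, 0.0 kcal/mol away, inside the margin.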